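What barrier does the calculation give for `C[CH2:4][CH:8](C=O)[CH2:2][CH3:7]>>C/[CH:4]=[CH:8]/C=O.[CH2:7]=[CH2:2].[H][H]`, how far apart are the two values from one set of geometries, and what allowance does this step's class leave for a next step?

The reactant `C[CH2:4][CH:8](C=O)[CH2:2][CH3:7]` is an aldehyde with its formyl group on C8, the branching carbon, and two ethyl groups beside it on the same carbon. C8 bears one hydrogen, the formyl group and the methylene carbons C4 and C2. C4 bears a methyl group and two hydrogens, one of which is H4. C2 bears two hydrogens and the methyl carbon C7, and H7 is one of the three hydrogens on C7.

A class means here the same pattern of bonds that form, break or change their order, between the same elements; its members are steps of two public data sets, computed anew.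

One molecule gives three in this step. Three bonds break: C4-H4, C8-C2 and C7-H7. One bond forms: H4-H7, between the hydrogen taken from C4 and the hydrogen taken from C7. C4-C8 rises to a double bond, and C2-C7 rises to a double bond. The formyl group and the methyl group on C4 keep all their bonds as drawn. At the saddle point the reacting atoms form a ring of six atoms, in the sequence H4, C4, C8, C2, C7, H7.

The new molecules are these. The unsaturated aldehyde `C/[CH:4]=[CH:8]/C=O` has its new double bond between C4, which now bears the methyl group and one hydrogen, and C8, which now bears the formyl group and one hydrogen; the two groups are drawn on opposite sides of that bond. Ethene, `[CH2:7]=[CH2:2]`, holds C2 and C7, and the hydrogen molecule is `[H][H]`.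

On geometries from B3LYP-D3(BJ)/def2-SVP throughout: electronic energies in the gas phase, with barriers from the minimum at the reactant end of the path. From B3LYP/def2-SVP to B3LYP-D3(BJ)/def2-SVP this step's barrier goes from 86.5 kcal/mol to 85.6 kcal/mol: by -0.9 kcal/mol. Among the 35 steps of its class computed alike the median move is -1.8 kcal/mol; between -2.5 kcal/mol and -1.2 kcal/mol lie eight of ten: this step lies over the upper end of that span. A next step of this class computed alike: its barrier at B3LYP/def2-SVP plus the class's median, give or take 0.7 kcal/mol, is what to expect at B3LYP-D3(BJ)/def2-SVP: it held in eight of ten or more of these steps. For this step the sum did not come within the allowance: 84.7 kcal/mol, 0.9 kcal/mol from its barrier at B3LYP-D3(BJ)/def2-SVP; without the median added the miss is 0.9 kcal/mol; this step is one of the 35 steps counted. On the same geometries the more reliable ωB97M-V/def2-TZVP gives this step a barrier of 94.2 kcal/mol.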